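Let me look at the drawn structures before anything else. The diene is `C[C:8](=[CH2:6])/[CH:4]=[CH:5]/Cl`. Chlorine sits on its end carbon C5, and a methyl group sits on C8, next to the other end carbon, C6. The partner is `NC(=O)[CH:3]=[CH2:9]`. Its amide group sits on C3, and C9 is a plain methylene end. C5 and C6 are the two ends that can bond. C3 and C9 are the two carbons they can bond to.

I see two ways of joining. In paths 1 and 2, C6-C9 forms and C5-C3 forms. In paths 3 and 4, C6-C3 forms and C5-C9 forms. I write down one of each: `C[C:8](=[CH2:6])/[CH:4]=[CH:5]/Cl.NC(=O)[CH:3]=[CH2:9]>>C[C:8]1=[CH:4][C@H:5](Cl)[C@H:3](C(N)=O)[CH2:9][CH2:6]1` for path 1 and `C[C:8](=[CH2:6])/[CH:4]=[CH:5]/Cl.NC(=O)[CH:3]=[CH2:9]>>C[C:8]1=[CH:4][C@H:5](Cl)[CH2:9][C@@H:3](C(N)=O)[CH2:6]1` for path 4. The remaining changes are shared. C8-C4 rises to a double bond. C6-C8 drops to a single bond. C4-C5 drops to a single bond, and so does the former alkene bond of the partner. Each pair then splits by name. Path 1 and path 3 go endo. Path 2 and path 4 go exo. All four transition states hold a ring of six reacting atoms, with the diene s-cis. Path 1 ends at `CC1=C[C@H](Cl)[C@H](C(N)=O)CC1` and path 2 at `CC1=C[C@@H](Cl)[C@H](C(N)=O)CC1`. Path 3 ends at `CC1=C[C@H](Cl)C[C@H](C(N)=O)C1` and path 4 at `CC1=C[C@H](Cl)C[C@@H](C(N)=O)C1`.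

What would the structures alone lead to? The forecaster reasoned that the chlorine would raise the orbital coefficient at C5, which is probably mistaken, as a weak π donor there is usually taken to polarise the diene's HOMO towards the far end, C6. It reasoned that the methyl group would raise the coefficient at C6. The forecaster thought that C5 would then pair with the substituted carbon C3 and C6 with C9. The forecaster expected that paths 1 and 2 would lie below paths 3 and 4. The forecaster argued that the amide carbonyl over the diene would give a stabilising interaction. The forecaster expected that endo would lie below exo within each pair. The forecaster judged that the barriers would rise from path 1 through path 2 and path 3 to path 4.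

What follows is electronic energy at ωB97M-V/def2-TZVP on geometries from B3LYP-D3(BJ)/def2-SVP in the gas phase wherever nothing else is named, with each barrier counted from the separated molecules. The blind forecast that the barriers would rise in the order path 1, path 2, path 3 and path 4 holds as far as the calculation tells them apart: in rising order of the barrier in electronic energy above the separated molecules at ωB97M-V/def2-TZVP//B3LYP-D3(BJ)/def2-SVP in the gas phase: path 1, 15.6 kcal/mol, and path 2, 16.3 kcal/mol, about the same; path 3, 17.8 kcal/mol, and path 4, 18.1 kcal/mol, about the same.

I go to the saddle points now, one path at a time. By bond order is meant the Wiberg bond order in the IAO basis, at B3LYP-D3(BJ)/def2-SVP. Path 1 is my starting point. C6-C9 at the transition state of path 1, 2.09 Å, is shorter than C5-C3, 2.46 Å. At the transition state of path 1, C5-C3 is less advanced than C6-C9. On average the two forming bonds stand at 35% of their change in bond order at the transition state of path 1.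

Path 2 joins the same atoms. C6-C9 at the transition state of path 2, 2.09 Å, is shorter than C5-C3, 2.46 Å. On average the two forming bonds stand at 35% of their change in bond order at the transition state of path 2.

I move to the other connectivity, where C6 meets C3. C5-C9 at the transition state of path 3, 2.15 Å, is shorter than C6-C3, 2.35 Å. On average the two forming bonds stand at 35% of their change in bond order at the transition state of path 3.

Path 4 makes the same two bonds. C5-C9 at the transition state of path 4, 2.13 Å, is shorter than C6-C3, 2.35 Å. On average the two forming bonds stand at 36% of their change in bond order at the transition state of path 4.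

Where do these saddle points sit along the way? The transition state is early in all four paths. How evenly do the two new bonds share the work? In rising order of the synchronicity at the transition state: path 1, 0.72, and path 2, 0.74, about the same; path 3, 0.87, and path 4, 0.87, about the same.

Now the gaps between the barriers. The barrier in electronic energy above the separated molecules at ωB97M-V/def2-TZVP//B3LYP-D3(BJ)/def2-SVP in the gas phase of path 1 and that of path 2 lie 0.7 kcal/mol apart, which counts as about the same. Path 1 and path 2 lie too close to name a winner. Across the two connectivities, the barrier in electronic energy above the separated molecules at ωB97M-V/def2-TZVP//B3LYP-D3(BJ)/def2-SVP in the gas phase of path 1 lies 2.2 kcal/mol below that of path 3. The remaining pair I set down as well: the barrier in electronic energy above the separated molecules at ωB97M-V/def2-TZVP//B3LYP-D3(BJ)/def2-SVP in the gas phase of path 1 lies 2.5 kcal/mol below that of path 4. The series as a whole spans a range of 2.5 kcal/mol between the lowest and the highest value of the barrier in electronic energy above the separated molecules at ωB97M-V/def2-TZVP//B3LYP-D3(BJ)/def2-SVP in the gas phase in the series.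

What about the product side of each saddle point? In rising order of the reaction energy in electronic energy between the separate, relaxed molecules of the two sides at ωB97M-V/def2-TZVP//B3LYP-D3(BJ)/def2-SVP in the gas phase: path 4, -50.3 kcal/mol; path 2, -48.4 kcal/mol, and path 1, -47.9 kcal/mol, and path 3, -47.6 kcal/mol, about the same.

Four more barriers remain. Path 1 has a barrier of 7.6 kcal/mol in electronic energy above the separated molecules at B3LYP-D3(BJ)/def2-SVP in the gas phase on path 1. Path 2 has a barrier of 8.7 kcal/mol in electronic energy above the separated molecules at B3LYP-D3(BJ)/def2-SVP in the gas phase on path 2. Path 3 has a barrier of 10.5 kcal/mol in electronic energy above the separated molecules at B3LYP-D3(BJ)/def2-SVP in the gas phase on path 3. Path 4 has a barrier of 11.4 kcal/mol in electronic energy above the separated molecules at B3LYP-D3(BJ)/def2-SVP in the gas phase on path 4.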